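`O=C1CC[N+:6](=[CH2:8])[N-:9]1.C1CC1[CH:3]=[CH2:4]>>O=C1CC[N:6]2[CH2:8][CH2:4][C@H:3](C3CC3)[N:9]12`

`O=C1CC[N+:6](=[CH2:8])[N-:9]1.C=CC[CH:3]=[CH2:4]>>C=CC[C@@H:3]1[N:9]2C(=O)CC[N:6]2[CH2:8][CH2:4]1`

The two reactions drawn here belong to one class: read from left to right, each is a 1,3-dipolar cycloaddition of an azomethine imine to an alkene.

Both reactions use one dipole, and its partner is in each case a monosubstituted terminal alkene. The dipole is a five-membered ring holding a carbonyl group, two methylene groups and two adjacent nitrogen atoms; N6 carries the formal positive charge and a double bond to the exocyclic methylene carbon C8, while N9 carries the formal negative charge and is bonded to the carbonyl carbon. In the alkene, C4 is the unsubstituted methylene end and C3 the carbon that bears the substituent. The same changes are drawn in the cyclopropyl member and the allyl member: two bonds form, C8-C4 and N9-C3, and no bond breaks. C8-N6 drops to a single bond, and C4-C3 drops to a single bond. The one group that is changed stands directly on C3, an atom of the new bond N9-C3. In the cyclopropyl member it is a three-membered carbon ring joined through one of its carbons; in the allyl member it is an open chain of three carbons ending in a second carbon-carbon double bond, which is drawn unchanged. Each product is neutral, with two five-membered rings sharing the nitrogen-nitrogen bond. The carbonyl group stays in the original ring, and the new ring carries the cyclopropyl or allyl group on its one stereocentre, the carbon bonded to N9.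

Both media use one set of geometries, optimised in the gas phase; gaps of 1.0 kcal/mol or less are left uncalled; for either member a barrier is the height above the separated molecules; electronic energy and the level B3LYP-D3(BJ)/def2-SVP apply to every barrier here. Each member's transition state is the endo one; the exo paths are not compared here. In the gas phase, the cyclopropyl member has a barrier of 2.1 kcal/mol and the allyl member one of 4.1 kcal/mol; the gap is 2.0 kcal/mol, and the lower barrier is the cyclopropyl member's. In a conductor-like polarizable continuum model of toluene the barrier is 4.4 kcal/mol for the cyclopropyl member and 6.1 kcal/mol for the allyl member; the cyclopropyl member's is the lower by 1.7 kcal/mol. The cyclopropyl member's barrier moves by +2.3 kcal/mol from the gas phase to the conductor-like model of toluene, the allyl member's by +2.0 kcal/mol; the gap, the allyl member's barrier less the cyclopropyl member's, goes from +2.0 kcal/mol to +1.7 kcal/mol: a move of 0.3 kcal/mol. For the 94 pairs counted in this class, which 113 reactions make up, barriers move by 2.1 kcal/mol in the median, gaps by 0.4 kcal/mol, each taken without its sign; in eight of ten pairs the gap moves by 0.7 kcal/mol at most; of the 63 pairs with a called gap in the gas phase the order is the same in the conductor-like model of toluene for 63, the other way round for none and too close to call for none; the class's count takes in this pair too. If a further pair of this class is in question, the gap in the gas phase carries over to the conductor-like model of toluene as it is, within 0.7 kcal/mol in eight cases of ten; the barriers themselves move at least twice as far: 2.1 kcal/mol in the median against 0.4 kcal/mol; none of these numbers says how accurate the continuum model is. With 0.3 kcal/mol, the move of this pair's gap lies within the allowance of 0.7 kcal/mol; the cyclopropyl member has the lower barrier in the gas phase and in the conductor-like model of toluene alike: the order holds.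

How often such an estimate holds was counted on some computed cases of the class; for further cases it may hold less often.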